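At the reactant end of the path every bond still stands as drawn on the left of `O=[N+]([O-])c1cccc(-c2cc[c:2](-[c:6]3[n:1][o:7][c:9](=O)[o:4]3)cc2)c1>>O=[C:9]=[O:7].O=[N+]([O-])c1cccc(-c2cc[c:2]([N:1]=[C:6]=[O:4])cc2)c1`.

The step drawn here, read from left to right, is a loss of carbon dioxide from a dioxazolone to an isocyanate (the Lossen type).

What does the molecule on the left hold? Its heterocycle is a five-membered ring of C6, N1, O7, C9 and O4. Going round the ring, a double bond joins C6 and N1, and single bonds link N1 to O7, O7 to C9, C9 to O4 and O4 to C6. C9 also carries a carbonyl oxygen outside the ring, and that oxygen bears no label.

Which groups sit on those atoms? C6 carries an aryl group through C2, a carbon of a benzene ring. N1, O7 and O4 carry nothing beyond their ring bonds, and none of the five ring atoms bears hydrogen. The ring carbons on either side of C2 each hold a hydrogen. Para to C2, this benzene ring holds a second benzene ring, and that second ring bears a nitro group meta to the link between the two rings.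

Which bonds form, and which break? One bond forms and three break. C2-C6 breaks, which takes the aryl group off C6, and C2-N1 forms, which places it on N1. N1-O7 breaks and C9-O4 breaks, and the ring comes apart into two fragments: C9 with O7 and the carbonyl oxygen, and C6 with N1 and O4.

What do these two fragments become? O7-C9 rises to a double bond, and with the carbonyl oxygen on the same carbon this gives the carbon dioxide on the right. C6-O4 rises to a double bond as well. C6 then stands between N1 and O4 in a chain of two double bonds, with C2 on N1, and this is the isocyanate.

What stays as it was? The two benzene rings and the nitro group are drawn alike on both sides. On the right, N1 stands on C2, the place that C6 held on the left, para to the second benzene ring. Six labelled atoms carry the changes: C2, C6, N1, O7, C9 and O4. Four bonds among them form or break, and two rise to double bonds.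

At B3LYP-D3(BJ)/def2-SVP in the gas phase: electronic energies, counted from the minimum at the reactant end of the path; a bond's progress is the share made of its change in Wiberg bond order between the path's two ends. This step's barrier is 42.3 kcal/mol and its reaction energy -46.2 kcal/mol. At the saddle point C2-N1 measures 2.15 Å (bond order 0.17), C2-C6 measures 1.53 Å (bond order 0.85), N1-O7 measures 1.93 Å (bond order 0.35) and C9-O4 measures 2.11 Å (bond order 0.21). There the four forming and breaking bonds have come 45% of their way on the mean; in its class, 65 steps computed alike, the median is 45% and eight of ten lie between 44% and 46%: this step lies at that median. Up to a reaction energy of -46.0 kcal/mol, their median, these steps make up the more downhill half, with saddle points at a median of 45%; the other half at 46%: within a point of each other: in this class the two halves do not part; this step is of the more downhill half. Three classes computed alike, in the order of their median reaction energies, each with that median and with the median of how far the bonds have come at its saddle points: this step's own class, 65 steps: -46.0 kcal/mol, 45%; 54 steps of the kind a ring closure of an alpha-diazoimine to a 1,2,3-triazole: -22.4 kcal/mol, 20%; 90 steps of the kind a retro-Diels-Alder loss of an alkyne from a 7-oxanorbornadiene to a furan: +11.2 kcal/mol, 60%. On a next step of this step's class allow for one point to either side of the class's median: eight of ten or more of its steps lie within that.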